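`[CH:4]#[N+:2][CH2-:7].COC(=O)O[C:9]1=[CH:3]CCCC1>>COC(=O)O[C@@:9]12CCCC[C@@H:3]1[CH2:7][N:2]=[CH:4]2`

`[CH:4]#[N+:2][CH2-:7].FC(F)(F)[C:9]1=[CH:3]CCCC1>>FC(F)(F)[C@:9]12CCCC[C@H:3]1[CH2:7][N:2]=[CH:4]2`

Read from left to right, both reactions drawn here are of one class: each is a 1,3-dipolar cycloaddition of a nitrile ylide to an alkene.

The single change between the two structures is the group on C9, an atom that gains a bond in the reaction: the methoxycarbonyloxy member bears a methoxycarbonyloxy group there, attached through an oxygen atom, and the trifluoromethyl member bears a trifluoromethyl group, attached through its carbon atom. The ylide is the same molecule in both reactions: the terminal carbon C4, with one hydrogen, is triple-bonded to the positively charged nitrogen N2, which is also bonded to the negatively charged methylene carbon C7. The alkene partner is a six-membered carbocycle with one ring double bond. The ends of that double bond are C9 and C3, and C3 carries a hydrogen. In both members C4-C9 forms and C7-C3 forms, while C9-C3 drops to a single bond; no bond breaks outright. Each product is a bicycle: a new five-membered ring containing one nitrogen, fused to the original six-membered ring. The triple bond of the ylide appears there as a carbon-nitrogen double bond. The ring-fusion atoms C9 and C3 are stereocentres in both drawn products; C9 holds the varied group and C3 keeps its hydrogen.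

At 1.0 kcal/mol or less a gap counts as too close to call; one set of geometries, from the gas phase, serves both media; all barriers here are electronic energies from one level, B3LYP-D3(BJ)/def2-SVP; for either member a barrier is the height above the separated molecules. The barriers in the gas phase are 7.3 kcal/mol for the methoxycarbonyloxy member and 5.6 kcal/mol for the trifluoromethyl member; the gap is 1.7 kcal/mol, and the lower barrier is the trifluoromethyl member's. The methoxycarbonyloxy member comes to a barrier of 10.5 kcal/mol in a conductor-like polarizable continuum model of acetonitrile, the trifluoromethyl member to one of 7.6 kcal/mol; the trifluoromethyl member's is the lower by 2.9 kcal/mol. The barriers move by +3.2 kcal/mol for the methoxycarbonyloxy member and by +2.0 kcal/mol for the trifluoromethyl member between the gas phase and the conductor-like model of acetonitrile; taken as the trifluoromethyl member's barrier less the methoxycarbonyloxy member's, the gap is -1.7 kcal/mol in the gas phase and -2.9 kcal/mol in the conductor-like model of acetonitrile, a move of 1.2 kcal/mol. For the 128 pairs counted in this class, which 130 reactions make up, a barrier's move has a median size of 2.0 kcal/mol, a gap's move one of 0.5 kcal/mol, and eight of ten gaps move by no more than 1.0 kcal/mol; taken over the 94 pairs whose gap is called in the gas phase: the same order in the conductor-like model of acetonitrile in 87, the other order in none, too close to call in 7; this pair is one of those counted. Should a further pair of this class come up, what the gap is in the gas phase serves as the estimate in the conductor-like model of acetonitrile, and eight of ten stay within 1.0 kcal/mol of that; a single barrier is another matter: its median move, 2.0 kcal/mol, is at least twice the gap's, 0.5 kcal/mol; how true the continuum model is lies outside these numbers. Here the gap moves by 1.2 kcal/mol, which is beyond the allowance of 1.0 kcal/mol; the order of the two holds, with the trifluoromethyl member the lower in the gas phase as in the conductor-like model of acetonitrile.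

How often such an estimate holds was counted on some computed cases of the class; for further cases it may hold less often.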